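Good morning, and take up your pencils. Begin at the reactant end of the path, where every bond is still as drawn on the left. Write the reaction out with me, labels and all: `C[C@H:2]1[O:9][C:3](=O)[CH2:7][CH:1]=[C:8]1c1ccc(Br)cc1>>C/[CH:2]=[C:8](\c1ccc(Br)cc1)[CH:1]=[CH2:7].O=[C:3]=[O:9]`. As drawn, from left to right, this step is a retro-hetero-Diels-Alder loss of carbon dioxide from a 3,6-dihydro-2-pyranone to a diene.

What do you have on the left? One molecule, built on a single ring of six atoms. Walk round it. C2 is a stereocentre and carries a methyl group and one hydrogen. O9 is the ring oxygen, and it joins C2 to the carbonyl carbon C3, which carries the second oxygen of the ester group. C7 is a methylene group between C3 and C1. C1 carries one hydrogen and is joined by a double bond to C8. C8 carries a para-bromophenyl group and closes the ring by its single bond to C2.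

What do you have on the right? Two molecules. One is an open chain: a methyl group on C2, a double bond from C2 to C8, the para-bromophenyl group still on C8, then C1, and at the end C7 as a methylene end. The other is carbon dioxide, made of C3, O9 and the carbonyl oxygen.

Which bonds have to change to get from one side to the other? Two bonds break: C7-C3 and C2-O9. Those two cuts open the ring and release C3 with both its oxygens. The other four ring bonds stay in place and change their order. C7-C1 rises to a double bond. C8-C2 rises to a double bond. O9-C3 rises to a double bond. C1-C8 drops to a single bond. Does any bond form between atoms that were apart? No: every atom pair that gains order is already bonded in the reactant.

And what sits on the atoms of this ring? The methyl group is on C2, next to the ring oxygen. The para-bromophenyl group is on C8, at the far end of the double bond from C1. C1 and C7 carry hydrogens alone, and C3 carries its carbonyl oxygen.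

A bond's progress is the share made of its change in Wiberg bond order from end to end of the path; the energies, electronic, in the gas phase, at B3LYP-D3(BJ)/def2-SVP, count from the minimum at the reactant end of the path. This step's barrier is 37.2 kcal/mol and its reaction energy +1.3 kcal/mol. The saddle point has C7-C3 at 1.76 Å (bond order 0.62) and C2-O9 at 2.21 Å (bond order 0.26). There the two breaking bonds have come 54% of their way on the mean; in its class, 409 steps computed alike, the median is 53% and eight of ten lie between 50% and 56%: this step lies inside that span. Halved at the median of their reaction energies, -0.4 kcal/mol, these steps show a median of 53% at the saddle points of the half with the lower reaction energies and of 54% in the other half: within a point of each other: in this class the two halves do not part; this step is of the half with the higher reaction energies. Three classes computed alike, in the order of their median reaction energies, each with that median and with the median of how far the bonds have come at its saddle points: 166 steps of the kind a 1,3-dipolar cycloaddition of a nitrile ylide to an alkene: -61.9 kcal/mol, 23%; 97 steps of the kind a transfer of two hydrogens from an amine borane to a carbonyl group: -15.3 kcal/mol, 38%; this step's own class, 409 steps: -0.4 kcal/mol, 53%. In 0 of every 100 steps of this step's class the bond that stands in C7-C3's place is further along at the saddle point than the one in C2-O9's, in 100 the other way round; in 0 the two are level or no call can be made; in this step C2-O9 is the further along. On a next step of this step's class allow for 3 points to either side of the class's median: eight of ten or more of its steps lie within that. At the more reliable ωB97M-V/def2-TZVP the median reaction energy for the 1,3-dipolar cycloaddition of a nitrile ylide to an alkene would be about -70 kcal/mol in place of -61.9 kcal/mol.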